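What does the step `Brc1ccc(/[N:1]=[CH:8]/[CH:9]=[N+:6]=[N-:7])cc1>>Brc1ccc(-[n:1]2[n:7][n:6][cH:9][cH:8]2)cc1` do to its atoms, read from its two structures?

The step drawn here, read from left to right, is a ring closure of an alpha-diazoimine to a 1,2,3-triazole.

N1-N7 is the bond that has to be made. Of the bonds drawn in the reactant, none has to be broken outright. The reactant is an open chain with N1 and N7 at its two ends. N1 carries a para-bromophenyl group and is double-bonded to C8. C8 and C9 each bear one hydrogen and are joined by a single bond. C9 is double-bonded to N6, and N6 is double-bonded to the terminal atom N7. N6 has a formal positive charge, N7 has a formal negative charge, and N7 bears no substituent. The product is a neutral molecule with a five-membered ring and no formal charges. Its ring runs N1, N7, N6, C9, C8, and N1-N7 closes it. N1 has two neighbours in the reactant, the aryl carbon and C8; in the product it has three, the aryl carbon, C8 and N7. In a Kekulé drawing of the ring, N1-C8 and C9-N6 drop to single bonds and C8-C9 rises to a double bond.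

Electronic energies in the gas phase are used throughout; the geometries come from B3LYP-D3(BJ)/def2-SVP and stay the same at both levels; by reaction energy is meant the difference between the reactant and the product, each at its lowest located minimum. From B3LYP-D3(BJ)/def2-SVP to ωB97M-V/def2-TZVP this step's reaction energy goes from -17.5 kcal/mol to -22.3 kcal/mol; the shift is -4.8 kcal/mol. In this class, with 92 steps counted, the median shift is -4.5 kcal/mol, with eight of ten between -5.7 kcal/mol and -3.9 kcal/mol; this step, one of those counted, lies inside that span. For a further step of this class, the estimate of the reaction energy at ωB97M-V/def2-TZVP is the value at B3LYP-D3(BJ)/def2-SVP less 4.5 kcal/mol, give or take 1.2 kcal/mol (how far that span reaches from its median); the margin is on the shift between the two levels alone, not on how accurate either level is. For this step the rule yields -17.5 kcal/mol less 4.5 kcal/mol, that is -22.0 kcal/mol; at ωB97M-V/def2-TZVP the calculation gives -22.3 kcal/mol; the two values lie 0.3 kcal/mol apart, inside the margin; without the median shift the two values lie 4.8 kcal/mol apart.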